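Bonds in play in `OCC[CH:9]1[CH2:1][O:2][CH2:6]1>>[O:2]=[CH2:1].OCC[CH:9]=[CH2:6]`: C9-C1, O2-C6, C9-C6 and C1-O2. C9-C1 and O2-C6 break. C9-C6 rises to a double bond, and so does C1-O2.

Reading the reactant as drawn: C9, C1, O2 and C6 make up a four-membered ring with one oxygen in it. C1 and C6 are both methylene carbons bonded to O2 and to C9, and C9 carries the two-carbon chain with the hydroxyl group at its end. The two bonds that break stand opposite each other in the ring, so the ring splits into two pieces. C1 and O2 end up in `C=O`, while C9 and C6 stay with the chain in `C=CCCO`. None of the bonds in the hydroxyl end changes. At the saddle point the reacting atoms form a ring of four atoms.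

The saddle point and the minima on both sides were optimised at B3LYP-D3(BJ)/def2-SVP, and every other level in these notes is a single point on those structures. Open questions for later me: how high is the saddle point above the reactant, what do the single points give, and how far apart do the numbers stand from one level to the next?

Convention first: barriers are counted from the minimum at the reactant end of the path; unless something else is named they are given in electronic energy, in the gas phase, at B3LYP-D3(BJ)/def2-SVP. Getting from `OCCC1COC1` to the saddle point means crossing a barrier in electronic energy above the minimum at the reactant end of the path at B3LYP-D3(BJ)/def2-SVP in the gas phase that comes to 67.3 kcal/mol. The first single point, on the same basis set, puts in its path a barrier in electronic energy above the minimum at the reactant end of the path at B3LYP/def2-SVP//B3LYP-D3(BJ)/def2-SVP in the gas phase that comes to 67.8 kcal/mol. Next in line, the calculation has a barrier in electronic energy above the minimum at the reactant end of the path at M06-2X/def2-TZVP//B3LYP-D3(BJ)/def2-SVP in the gas phase that comes to 71.1 kcal/mol. The remaining single point gives a barrier in electronic energy above the minimum at the reactant end of the path at ωB97M-V/def2-TZVP//B3LYP-D3(BJ)/def2-SVP in the gas phase that comes to 69.3 kcal/mol.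

And the two ends of the path? Between the reactant and the two products the calculation finds a 9.9 kcal/mol reaction energy in electronic energy between the minima at the two ends of the path at B3LYP-D3(BJ)/def2-SVP in the gas phase. Taking the single points in the same order, the first one has an 8.8 kcal/mol reaction energy in electronic energy between the minima at the two ends of the path at B3LYP/def2-SVP//B3LYP-D3(BJ)/def2-SVP in the gas phase. Then come an 11.0 kcal/mol reaction energy in electronic energy between the minima at the two ends of the path at M06-2X/def2-TZVP//B3LYP-D3(BJ)/def2-SVP in the gas phase and a 10.9 kcal/mol reaction energy in electronic energy between the minima at the two ends of the path at ωB97M-V/def2-TZVP//B3LYP-D3(BJ)/def2-SVP in the gas phase.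

Now the shifts of the barrier, in the same order of levels. For the dispersion term, at B3LYP-D3(BJ)/def2-SVP, in electronic energy, the D3(BJ) dispersion term moves the barrier, counted from the minimum at the reactant end of the path, by 0.4 kcal/mol, which counts as about the same. For the next step along the row, going from B3LYP-D3(BJ)/def2-SVP to M06-2X/def2-TZVP//B3LYP-D3(BJ)/def2-SVP, in electronic energy in the gas phase, raises the barrier, counted from the minimum at the reactant end of the path, by 3.7 kcal/mol. And for the end of the row, going from B3LYP-D3(BJ)/def2-SVP to ωB97M-V/def2-TZVP//B3LYP-D3(BJ)/def2-SVP, in electronic energy in the gas phase, raises the barrier, counted from the minimum at the reactant end of the path, by 2.0 kcal/mol.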